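In the reactant `O=C1O[CH2:2][C@@H:9]1[OH:4]` the carbon C9 carries a hydroxyl group, with O4 as its oxygen and H4 as its hydrogen, along with one hydrogen of its own and the carbonyl carbon of a lactone; its fourth bond runs to C2. C2 is a methylene carbon, bonded to C9 and to the ring oxygen of the ester group. The four ring members are the carbonyl carbon, the ring oxygen, C2 and C9, so the molecule is a four-membered lactone with a hydroxyl substituent on the carbon next to the carbonyl group, and C9 is a stereocentre as drawn. The product is `O=C(O[CH3:2])[CH:9]=[O:4]`. A class means here the same pattern of bonds that form, break or change their order, between the same elements; its members are steps of two public data sets, computed anew. Here the pattern takes in four bonds among four named atoms: one bond forms, two break and one rises to a double bond. The hydrogen H4 leaves O4, and the O4-H4 bond breaks. H4 ends up on C2, where the C2-H4 bond forms. The ring opens at the C9-C2 bond, which breaks in the same step. O4-C9, a single bond in the reactant, rises to a double bond. The open-chain product is methyl glyoxylate: C2, now bearing three hydrogens with the former H4 among them, is the methyl group on the ester oxygen, and C9, now bearing one hydrogen and double-bonded to O4, is an aldehyde carbon attached to the ester carbonyl carbon. At the saddle point the reacting atoms C2, H4, O4 and C9 form a ring of four atoms. Electronic energies in the gas phase, barriers from the minimum at the reactant end of the path; both levels on geometries from B3LYP-D3(BJ)/def2-SVP. Between B3LYP/def2-SVP and B3LYP-D3(BJ)/def2-SVP this step's barrier moves by -0.3 kcal/mol: from 84.1 kcal/mol to 83.8 kcal/mol. The 194 steps of its class computed alike show 0.0 kcal/mol in the median for that change, eight of ten between -0.4 kcal/mol and +0.4 kcal/mol: this step lies inside that span. Between B3LYP/def2-SVP and B3LYP-D3(BJ)/def2-SVP the class's median move is small, 0.0 kcal/mol: on a next step of this class computed alike it is the allowance that counts: 0.4 kcal/mol around the barrier at B3LYP/def2-SVP with the median added, as in eight of ten or more of these steps. On this step itself 84.1 kcal/mol with the median added gives 84.1 kcal/mol, 0.3 kcal/mol from the 83.8 kcal/mol at B3LYP-D3(BJ)/def2-SVP: within that allowance; without the median added the miss is 0.3 kcal/mol; this step is itself among the 194 steps counted.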